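How high is the barrier between the two sides of `CO[C@H:4]1[CH:6]=[C:7](c2ccncc2)[C:2]1=O>>CO/[CH:4]=[CH:6]\[C:7](c1ccncc1)=[C:2]=O`? The molecule on the left holds a four-membered ring. Its ring atoms are C2, C4, C6 and C7. C2 carries the carbonyl oxygen, C4 carries the methoxy group and a hydrogen, and C7 carries the pyridine ring, with a double bond joining C7 to C6. The step drawn here, read from left to right, is an electrocyclic ring opening of a cyclobutenone to a vinylketene. In the drawing, C2-C4 breaks and no new bond forms. The methoxy group therefore stands on one of the two atoms of the breaking bond, and the pyridine ring stands on the atom next to the other. As drawn, C6-C4 rises to a double bond, C7-C6 drops to a single bond and C2-C7 rises to a double bond. How far has the breaking bond stretched at the transition state, and how much of it remains there? Have the other ring bonds moved as well? Do the two atoms of the breaking bond take on charge as it gives way?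

By bond order is meant the Wiberg bond order in the IAO basis, by charge the IAO charge, at B3LYP-D3(BJ)/def2-SVP. The optimised structures have C2-C4 measuring 1.58 Å at the reactant end of the path and C2-C4 measuring 2.09 Å at the transition state. Bond order gives C2-C4 with a bond order of 0.41, and C2-C4 has covered 55% of the way to its product bond order. The other ring bonds show C2-C7 with a bond order of 1.28, C6-C4 with a bond order of 1.27 and C7-C6 with a bond order of 1.35. Where does this point lie between the two ends? This is a central transition state. Turning to the charges, the calculation assigns a charge of 0.34 e on C2 at the reactant end of the path and a charge of 0.35 e on C2 at the transition state. The other atom of the breaking bond has a charge of 0.04 e on C4 at the reactant end of the path and a charge of 0.01 e on C4 at the transition state.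

What remains is the energy of the climb. What follows is electronic energy at ωB97M-V/def2-TZVP on geometries from B3LYP-D3(BJ)/def2-SVP in the gas phase, with each barrier counted from the minimum at the reactant end of the path, wherever nothing else is named. Along the way, the path has a single stage. The ring opening faces a barrier of 36.0 kcal/mol above the minimum at the reactant end of the path, in electronic energy at ωB97M-V/def2-TZVP//B3LYP-D3(BJ)/def2-SVP in the gas phase. The step closes with a reaction energy that comes to -0.8 kcal/mol between the minima at the two ends of the path, in electronic energy at ωB97M-V/def2-TZVP//B3LYP-D3(BJ)/def2-SVP in the gas phase.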